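The question: how high is the barrier of the step `[H]/[N:8]=[CH:5]/NC(C)=O>>CC(=O)N[C-:5]=[NH2+:8]`, and where along its path does the transition state lie?

On the left, C5 carries H5 and is joined to two nitrogen atoms. One of them is N8, bound to C5 by a double bond and carrying one hydrogen of its own. The other is the nitrogen of the acetamido group, which carries a hydrogen and the acetyl group with its carbonyl and methyl. The left side holds no formal charge. On the right, the former H5 sits on N8. N8 now carries two hydrogens and a formal positive charge, and C5 carries a formal negative charge and no hydrogen. The formal charges cancel, so the molecule stays neutral overall. C5 has three neighbours on the left and two on the right; N8 has two on the left and three on the right. Read from the two drawings, N8-H5 forms and C5-H5 breaks. C5-N8 is drawn as a double bond on both sides. H5 travels between two bonded neighbours, so the reacting atoms C5, N8 and H5 form a ring of three atoms at the transition state. No bond of the acetamido group stands among those that change.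

From these structures one would expect a hard step. The forecaster pictured the product as a carbene at C5. The forecaster argued that the reverse shift, from carbene to imine, should be easy, and that this direction should therefore run strongly uphill. The C5-H5 bond was expected to be strong and unactivated. H5 would have to pass through a tight bridge between C5 and N8. The forecaster reasoned that the acetamido nitrogen should help a little in the product, and that its neighbouring carbonyl should weaken that help. The barrier was expected to stand above the energy of the product. Since the step should be so uphill, the transition state should be late and look like the product. The forecaster assumed that H5 would stand closer to N8 than to C5 at the saddle point. Loss of C5-H5 was expected to lead, with N8-H5 lagging behind it. Both changes were expected to belong to one continuous motion, with no intermediate on the way. The path should then run straight into the product with no second event.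

To follow the path, two conventions are needed. Unless something else is named, an energy here is an electronic energy at B3LYP-D3(BJ)/def2-SVP in the gas phase, and a barrier is counted from the minimum at the reactant end of the path. By bond order is meant the Wiberg bond order in the IAO basis.

The atom to watch is H5, with its distances to N8 and to C5 and the bond order of each. At 16% of the stretch of the path in which the bonds change the electronic energy at B3LYP-D3(BJ)/def2-SVP in the gas phase is 74.1 kcal/mol above the minimum at the reactant end of the path, with N8-H5 at 1.50 Å (bond order 0.16), C5-H5 at 1.19 Å (0.78).

Where does the saddle point stand on this stretch? The transition state lies at 44% of the stretch of the path in which the bonds change. The blind forecast that the transition state would be late does not hold: judged by how far the bond changes have come, the transition state is central.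

How high is it? The calculation gives a barrier of 83.5 kcal/mol in electronic energy above the minimum at the reactant end of the path at B3LYP-D3(BJ)/def2-SVP in the gas phase. Beside that value stands a barrier of 80.8 kcal/mol in electronic energy above the minimum at the reactant end of the path at ωB97M-V/def2-TZVP//B3LYP-D3(BJ)/def2-SVP in the gas phase. The blind forecast of 72.0 kcal/mol for the barrier in electronic energy above the minimum at the reactant end of the path at B3LYP-D3(BJ)/def2-SVP in the gas phase came out 11.5 kcal/mol too low.

What of the form of the path? The blind forecast that the path would run in one stage holds: the path has a single stage.

Do the two bonds to H5 change together or one after the other? For the bond that H5 leaves, C5-H5 reaches half of its change at 46% of the stretch of the path in which the bonds change. For the bond that H5 makes, N8-H5 reaches half of its change at 49% of that stretch. Now the sequence. The blind forecast that C5-H5 would change before N8-H5 along the path stays open: the calculation does not settle it.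

The last look goes to H5 on the far side of the saddle point, with the same two distances and bond orders. At 88% of the stretch of the path in which the bonds change the electronic energy at B3LYP-D3(BJ)/def2-SVP in the gas phase is 68.2 kcal/mol above the minimum at the reactant end of the path, with N8-H5 at 1.08 Å (bond order 0.77), C5-H5 at 1.55 Å (0.14).

The point at 88% of that stretch is not the path's end: its energy stands 36.7 kcal/mol above the minimum at the product end of the path. The step has a reaction energy in electronic energy between the minima at the two ends of the path at B3LYP-D3(BJ)/def2-SVP in the gas phase that comes to 31.5 kcal/mol. At this level the transition state stands far above the product minimum too, so the reverse shift is harder than the forecaster expected.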